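Notes to self on the four-ring closure, forecast against calculation. The forecaster could see the two drawn molecules, the product, the list of bonds that change, and the method that was to be used. It could see no energy, no distance and no bond order. Worth keeping that split in mind while reading on.

What the drawings show: partner A is `C[C:3](C)=[CH:4]O`, which bears C3 and C4, and partner B is `[H]/[N:6]=[CH:8]\N`, which bears N6 and C8. The whole step reads `C[C:3](C)=[CH:4]O.[H]/[N:6]=[CH:8]\N>>C[C:3]1(C)[C@@H:4](O)[NH:6][C@H:8]1N`. C3 carries the two methyl groups, C4 carries the hydroxyl group, and C8 carries the amino group. C3-C8 forms and C4-N6 forms, so a saturated ring of four atoms with one nitrogen closes. C3-C4 drops to a single bond. C8-N6 drops to a single bond as well.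

Now the reasoning from the structures alone. The forecaster reasoned that two double bonds closing thermally to such a ring should avoid making both new bonds evenly. It thought that the hydroxyl group on C4 should make C3 the nucleophilic end of the enol. The forecaster argued that positive charge growing at C4 would be steadied by the oxygen lone pair. The forecaster judged that C8 would remain the electrophilic end of its molecule, though it thought the amino group should weaken it. It reasoned, mistakenly, that N6 would turn nucleophilic only once C8 had been attacked; the imine nitrogen of an amidine is nucleophilic from the start. The forecaster pictured a saddle point that should look like an addition of C3 to C8, and it expected the C4-N6 contact to be much the longer of the two. For the barrier, the forecaster reasoned that the weakened electrophile, charge separation with no medium to support it and the bending needed to close the ring should push it up. It thought that the donor quality of the enol would pull the other way. With one bond advanced and the other hardly started, the forecaster concluded that the transition state should count as central overall.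

On to the optimised saddle point, where the reacting atoms form a ring of four atoms. The carbon-carbon contact comes out as C3-C8 at 2.13 Å at the transition state. The forecast of 2.05 Å for C3-C8 was 0.08 Å too short, which counts as a hit. The carbon-nitrogen contact is found as C4-N6 at 2.01 Å. On that second distance, the forecast of 2.65 Å for C4-N6 was 0.64 Å too long. For scale, the closed ring has C3-C8 at 1.58 Å at the product end of the path and C4-N6 at 1.45 Å.

How do the two bonds move along the path? In the calculation the path runs in one stage, and along the path C4-N6 and C3-C8 change together. The vibration that carries the system over the top is a single imaginary frequency of 1006i cm-1. Within it, C3-C8 makes up 48% of the stretching of the two forming bonds in the imaginary mode.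

A convention before the bond orders: by bond order is meant the Wiberg bond order in the IAO basis, by charge the IAO charge, at B3LYP-D3(BJ)/def2-SVP. At the saddle point C3-C8 has made 37% of its change in bond order at the transition state, and C4-N6 has made 40% of its change in bond order. The calculation also assigns a synchronicity of 0.96 at the transition state. The two old double bonds appear as C3-C4 with a bond order of 1.19 at the transition state and C8-N6 with a bond order of 1.25. Concerning where the saddle point lies on the path, the blind forecast that the transition state would be central does not hold: the saddle point is early.

Charges, each next to its starting value. C3 goes from a charge of -0.09 e on C3 at the reactant end of the path to a charge of -0.18 e on C3 at the transition state. C4 goes from a charge of 0.05 e on C4 at the reactant end of the path to a charge of 0.22 e on C4 at the transition state. Between the molecules, the computed balance is a net charge of 0.01 e on partner A at the transition state.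

Last, the energies. The convention for these notes: energies are given in electronic energy at M06-2X/def2-TZVP//B3LYP-D3(BJ)/def2-SVP in the gas phase, unless something else is named, and a barrier is counted from the complex of the two partners. Across the whole step the computed result is a reaction energy in electronic energy between the minima at the two ends of the path at M06-2X/def2-TZVP//B3LYP-D3(BJ)/def2-SVP in the gas phase that comes to 1.0 kcal/mol. The climb to the saddle point is a barrier in electronic energy above the complex of the two partners at M06-2X/def2-TZVP//B3LYP-D3(BJ)/def2-SVP in the gas phase that comes to 65.5 kcal/mol. The blind forecast of 32.0 kcal/mol for the barrier in electronic energy above the complex of the two partners at M06-2X/def2-TZVP//B3LYP-D3(BJ)/def2-SVP in the gas phase was 33.5 kcal/mol too low.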